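Bonds first. Which ones change in `c1(N(C(=O)C)C[CH:2]=[CH2:8])c(cc(C(NCC)=O)c([c:5]1)F)OCc1ccccc1>>CC(=O)N1C[C@@H:2]([CH2:8])[c:5]2c(c(cc(OCc3ccccc3)c21)C(=O)NCC)F`? C2-C5 has to form. C8-C2 falls to a single bond. As drawn, no bond breaks.

Now the atoms. C5 is a carbon of the fluorinated benzene ring. It bears no hydrogen, and in the reactant it carries the unpaired electron. Its ring neighbours are the carbon bearing fluorine and the carbon bearing nitrogen. That nitrogen holds an acetyl group and the allyl chain. The next ring carbon beyond it bears a benzyloxy group. C2 is the inner alkene carbon of the chain, one methylene away from nitrogen. C8 is the terminal methylene. In the product the unpaired electron sits on C8, and C8 stands outside the new ring.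

In kind, the step is an attack of an aryl radical on an allyl group that makes a five-membered ring.

I take the alkene in the reactant: it has a C8-C2 separation of 1.33 Å at the start of the path. How near do C2 and C5 come at the saddle point? And what does C8-C2 look like in that picture? The transition state has a C2-C5 distance of 2.31 Å in the transition structure, alongside C8-C2 measuring 1.35 Å in the transition state. In the product I read C2-C5 measuring 1.52 Å at the product end and C8-C2 measuring 1.48 Å in the path's last minimum.

That settles the geometry for me. Now the energies: gas-phase electronic energy is meant, measured from the reactant-side minimum. Both geometries and energies come from a neural network potential named OrbMol v2. How high is the climb? The calculation shows a barrier that comes to 1.2 kcal/mol. And where does the step finish? Computed, it has a -34.2 kcal/mol reaction energy between the path's two minima. The path was traced from one starting conformer. The potential was trained to match ωB97M-V with def2-TZVPD.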